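At the reactant end of the path stands `C/[C:9](C[N:4](C)[CH:5]=O)=[CH:2]/O`, with every bond as drawn. The nitrogen N4 carries a methyl group, a formyl group through C5, and a methylene group that links it to C9. C9 bears a methyl group and is joined by a double bond to C2, the carbon that holds the hydroxyl group. The product is `C[C@@:9]1([C@@H:2](O)[CH:5]=O)C[N:4]1C`. Reading one structure against the other gives the list of changes. C5-C2 forms, and the formyl group thereby ends up on the carbon that holds the hydroxyl group. N4-C9 forms, which closes a ring of three atoms made of N4, C9 and the methylene carbon between them. N4-C5 breaks, and the nitrogen gives up its formyl group. C9-C2 drops to a single bond. The four reacting atoms N4, C5, C2 and C9 make up a ring of four atoms at the transition state.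

The structures leave several things open. How high is the climb? Where on the path does the transition state lie? Does the formyl carbon attach itself to C2 while it is still held by N4, or does it leave the nitrogen beforehand? The drawn structures answer none of these, and the discussion below goes only as far as the calculation carries it.

Two conventions are needed for what comes next. For the energies, what follows is electronic energy at B3LYP-D3(BJ)/def2-SVP in the gas phase wherever nothing else is named, with each barrier counted from the minimum at the reactant end of the path. For the description of bonding, charges are IAO charges and bond orders are Wiberg bond orders in the IAO basis.

The place to begin looking is the start of the stretch, with attention on the distances that separate C5 from C2 and N4 from C9, and on the amide bond. The calculation gives that at 1% of the stretch of the path in which the bonds change the electronic energy at B3LYP-D3(BJ)/def2-SVP in the gas phase is 33.5 kcal/mol above the minimum at the reactant end of the path, with C5-C2 at 2.81 Å (bond order 0.01), N4-C9 at 2.30 Å (0.01), N4-C5 at 1.39 Å (1.11).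

The next thing to look at is the top of the profile. For this rearrangement the calculation gives a barrier of 73.3 kcal/mol in electronic energy above the minimum at the reactant end of the path at B3LYP-D3(BJ)/def2-SVP in the gas phase. A single-point evaluation on the same geometries gives a barrier of 70.5 kcal/mol in electronic energy above the minimum at the reactant end of the path at ωB97M-V/def2-TZVP//B3LYP-D3(BJ)/def2-SVP in the gas phase. As to its position, the transition state comes at 42% of the stretch of the path in which the bonds change.

Beyond the top, the matter of interest is the state of the departing bond between nitrogen and the formyl carbon, set beside the two new bonds. The calculation gives that at 75% of the stretch of the path in which the bonds change the electronic energy at B3LYP-D3(BJ)/def2-SVP in the gas phase is 55.6 kcal/mol above the minimum at the reactant end of the path, with C5-C2 at 1.56 Å (bond order 0.90), N4-C9 at 1.49 Å (0.89), N4-C5 at 1.96 Å (0.32).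

There remains the question of sequence for the formyl carbon, which exchanges one partner for another. What is established is limited to this pair of bonds: along the path C5-C2 changes before N4-C5.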